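Two bonds have to be made in `CC[C:6](C)=[N+:1]=[N-:9].C/[CH:3]=[CH:7]\CC#N>>CC[C@@:6]1(C)[N:1]=[N:9][C@H:7](CC#N)[C@@H:3]1C`: C6-C3 and N9-C7. C6 carries an ethyl and a methyl group and is doubly bonded to N1; C3 is the alkene carbon that bears a methyl group. N9 is the end nitrogen of the diazo unit, with the formal negative charge, and C7 is the alkene carbon that bears the cyanomethyl group. C3-C7 drops to a single bond, and C6-N1 drops to a single bond. The formal charges on N1 and N9 are gone in the drawn product, where these two nitrogens stand between C6 and C7. The step drawn here, read from left to right, is a 1,3-dipolar cycloaddition of a diazo compound to an alkene. At the saddle point the reacting atoms form a ring of five atoms. That saddle point and the minima on both sides were optimised at B3LYP-D3(BJ)/def2-SVP, and every other level named here is a single point on those structures.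

What remains open concerns the energies. How high does this saddle point stand at the level of its own geometry? What do the other levels give for the same structures? And how far from the separated molecules does the product lie at each of them?

The setting, unless another is named: electronic energy, B3LYP-D3(BJ)/def2-SVP, the gas phase, with a barrier measured from the separated molecules. The reference value for this step is a 7.1 kcal/mol barrier above the separated molecules, in electronic energy at B3LYP-D3(BJ)/def2-SVP in the gas phase. A single point on the optimised structures returns a 17.6 kcal/mol barrier above the separated molecules, in electronic energy at B3LYP/6-31G(d)//B3LYP-D3(BJ)/def2-SVP in the gas phase. The next level in the sequence yields a 7.0 kcal/mol barrier above the separated molecules, in electronic energy at PBE0-D3(BJ)/def2-SVP//B3LYP-D3(BJ)/def2-SVP in the gas phase. Its partner on a second basis set comes to a 9.6 kcal/mol barrier above the separated molecules, in electronic energy at PBE0-D3(BJ)/def2-TZVP//B3LYP-D3(BJ)/def2-SVP in the gas phase. The remaining level, with a functional of its own, gives a 10.7 kcal/mol barrier above the separated molecules, in electronic energy at ωB97X-D/6-311+G(d,p)//B3LYP-D3(BJ)/def2-SVP in the gas phase.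

Now the reaction energies, in the same order of levels. The reference value here is a reaction energy of -35.6 kcal/mol between the separate, relaxed molecules of the two sides, in electronic energy at B3LYP-D3(BJ)/def2-SVP in the gas phase. The first single point returns a reaction energy of -28.0 kcal/mol between the separate, relaxed molecules of the two sides, in electronic energy at B3LYP/6-31G(d)//B3LYP-D3(BJ)/def2-SVP in the gas phase. The next brings a reaction energy of -43.2 kcal/mol between the separate, relaxed molecules of the two sides, in electronic energy at PBE0-D3(BJ)/def2-SVP//B3LYP-D3(BJ)/def2-SVP in the gas phase. Its partner has a reaction energy of -40.6 kcal/mol between the separate, relaxed molecules of the two sides, in electronic energy at PBE0-D3(BJ)/def2-TZVP//B3LYP-D3(BJ)/def2-SVP in the gas phase. The remaining level gives a reaction energy of -43.0 kcal/mol between the separate, relaxed molecules of the two sides, in electronic energy at ωB97X-D/6-311+G(d,p)//B3LYP-D3(BJ)/def2-SVP in the gas phase.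

Set against the reference level, each barrier now has a shift of its own. For the first single point, going from B3LYP-D3(BJ)/def2-SVP to B3LYP/6-31G(d)//B3LYP-D3(BJ)/def2-SVP, in electronic energy in the gas phase, raises the barrier, counted from the separated molecules, by 10.5 kcal/mol. For the next level, going from B3LYP-D3(BJ)/def2-SVP to PBE0-D3(BJ)/def2-SVP//B3LYP-D3(BJ)/def2-SVP, in electronic energy in the gas phase, moves the barrier, counted from the separated molecules, by 0.1 kcal/mol: the two values count as about the same. For its partner on the second basis set, going from B3LYP-D3(BJ)/def2-SVP to PBE0-D3(BJ)/def2-TZVP//B3LYP-D3(BJ)/def2-SVP, in electronic energy in the gas phase, raises the barrier, counted from the separated molecules, by 2.5 kcal/mol. For the remaining level, going from B3LYP-D3(BJ)/def2-SVP to ωB97X-D/6-311+G(d,p)//B3LYP-D3(BJ)/def2-SVP, in electronic energy in the gas phase, raises the barrier, counted from the separated molecules, by 3.6 kcal/mol.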